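Student: How high is the barrier of this step, and how far does the number differ from one level to another?

Tutor: Let us start from the drawing: `C[C:3](=O)[O:5]/[CH:9]=[CH:8]\[C:2](c1ccccn1)=[O:4]>>C[C:3](=O)[O:4]/[C:2](c1ccccn1)=[CH:8]\[CH:9]=[O:5]`. On the left, C3 is the carbonyl carbon of an acetyl group, with a methyl group on it, and it is bonded to O5. O5 sits on C9, which bears one hydrogen and has a double bond to C8. C8 also bears one hydrogen and is joined to C2. C2 carries the carbonyl oxygen O4 and a pyridine ring. On the right, the acetyl group sits on O4, C2 still carries the pyridine ring, and O5 is an aldehyde oxygen on C9.

The O4-C3 bond forms and the O5-C3 bond breaks. C2-C8 rises to a double bond and C9-O5 rises to a double bond. O4-C2 drops to a single bond and C8-C9 drops to a single bond.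

As drawn, from left to right, this step is a 1,5-shift of an acyl group between the two oxygens of an enol ester of a 1,3-dicarbonyl compound.

The saddle point and the minima on both sides were optimised at B3LYP-D3(BJ)/def2-SVP. Every other level here is a single point on those geometries. How high is the barrier at the level of the geometry? What does each of the other levels give for this same saddle point? And what reaction energy comes with each?

Unless something else is named, an energy here is an electronic energy at B3LYP-D3(BJ)/def2-SVP in the gas phase, and a barrier is counted from the reactant at its lowest located minimum. For this step, the calculation gives a barrier of 14.4 kcal/mol in electronic energy above the reactant at its lowest located minimum at B3LYP-D3(BJ)/def2-SVP in the gas phase.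

Now take the other levels one by one. The single points start with a barrier of 15.7 kcal/mol in electronic energy above the reactant at its lowest located minimum at PBE0-D3(BJ)/def2-TZVP//B3LYP-D3(BJ)/def2-SVP in the gas phase. Next comes a barrier of 19.5 kcal/mol in electronic energy above the reactant at its lowest located minimum at M06-2X/def2-TZVP//B3LYP-D3(BJ)/def2-SVP in the gas phase. Then there is a barrier of 17.4 kcal/mol in electronic energy above the reactant at its lowest located minimum at ωB97M-V/def2-TZVP//B3LYP-D3(BJ)/def2-SVP in the gas phase. The remaining level has a barrier of 17.9 kcal/mol in electronic energy above the reactant at its lowest located minimum at ωB97X-D/6-311+G(d,p)//B3LYP-D3(BJ)/def2-SVP in the gas phase.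

What about the two ends of the step? The geometry's own level has a reaction energy in electronic energy between the separate, relaxed molecules of the two sides at B3LYP-D3(BJ)/def2-SVP in the gas phase that comes to 2.0 kcal/mol. The single points continue with a reaction energy in electronic energy between the separate, relaxed molecules of the two sides at PBE0-D3(BJ)/def2-TZVP//B3LYP-D3(BJ)/def2-SVP in the gas phase that comes to 3.5 kcal/mol. Next stands a reaction energy in electronic energy between the separate, relaxed molecules of the two sides at M06-2X/def2-TZVP//B3LYP-D3(BJ)/def2-SVP in the gas phase that comes to 3.0 kcal/mol. Then comes a reaction energy in electronic energy between the separate, relaxed molecules of the two sides at ωB97M-V/def2-TZVP//B3LYP-D3(BJ)/def2-SVP in the gas phase that comes to 3.1 kcal/mol. The remaining level has a reaction energy in electronic energy between the separate, relaxed molecules of the two sides at ωB97X-D/6-311+G(d,p)//B3LYP-D3(BJ)/def2-SVP in the gas phase that comes to 3.3 kcal/mol.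

Now return to the barriers and set each one against the level of the geometry, in the same order of levels. In electronic energy in the gas phase, the change from B3LYP-D3(BJ)/def2-SVP to PBE0-D3(BJ)/def2-TZVP//B3LYP-D3(BJ)/def2-SVP raises the barrier, counted from the reactant at its lowest located minimum, by 1.3 kcal/mol. Next, in electronic energy in the gas phase, the change from B3LYP-D3(BJ)/def2-SVP to M06-2X/def2-TZVP//B3LYP-D3(BJ)/def2-SVP raises the barrier, counted from the reactant at its lowest located minimum, by 5.1 kcal/mol. Then, in electronic energy in the gas phase, the change from B3LYP-D3(BJ)/def2-SVP to ωB97M-V/def2-TZVP//B3LYP-D3(BJ)/def2-SVP raises the barrier, counted from the reactant at its lowest located minimum, by 3.0 kcal/mol. And for the remaining level, in electronic energy in the gas phase, the change from B3LYP-D3(BJ)/def2-SVP to ωB97X-D/6-311+G(d,p)//B3LYP-D3(BJ)/def2-SVP raises the barrier, counted from the reactant at its lowest located minimum, by 3.5 kcal/mol.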